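Student: When this azide adds across this alkene, which nitrogen ends up on which carbon, and what does each way round look like at its transition state?

Tutor: Let us begin with what the drawings show. The azide is `Fc1ccc([N:4]=[N+:7]=[N-:3])cc1`: N4 carries the fluorophenyl ring, N7 sits in the middle of the chain, and N3 stands bare at the end. The alkene is `C[C:1](C)=[CH:5][N+](=O)[O-]`: C1 carries two methyl groups, C5 carries the nitro group and one hydrogen, and the double bond joins these two carbons.

Two bonds form on each path, and they close a ring of five atoms. One way round is drawn as `Fc1ccc([N:4]=[N+:7]=[N-:3])cc1.C[C:1](C)=[CH:5][N+](=O)[O-]>>C[C:1]1(C)[N:4](c2ccc(F)cc2)[N:7]=[N:3][C@H:5]1[N+](=O)[O-]`: N4-C1 forms, N3-C5 forms, and the nitro-bearing carbon ends up at the terminal nitrogen. The other way round is drawn as `Fc1ccc([N:4]=[N+:7]=[N-:3])cc1.C[C:1](C)=[CH:5][N+](=O)[O-]>>C[C:1]1(C)[N:3]=[N:7][N:4](c2ccc(F)cc2)[C@H:5]1[N+](=O)[O-]`: N4-C5 forms, N3-C1 forms, and the nitro-bearing carbon ends up at the substituted nitrogen. On both paths C1-C5 and N4-N7 drop to single bonds.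

What might one guess from the structures alone? The forecaster reasoned that the nitro group would pull density from the double bond and make C1 the electrophilic end. It reasoned that C5 would be the nucleophilic end of the alkene. The forecaster mistook N3 for the nucleophilic end of the azide and N4 for its electrophilic end, though in an azide the substituted nitrogen is the nucleophilic end and the terminal nitrogen the electrophilic one. On that mistaken premise, the forecaster expected that N3 would pair with C1 and N4 with C5. It thought that the bare N3 would reach the carbon with two methyl groups at small cost. It thought that pushing the aryl-bearing N4 onto that same carbon would stack the aryl ring against the methyl groups. The forecaster expected that both effects would favour the nitro-bearing carbon at substituted nitrogen path and that they would add to a clear separation of the two barriers.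

Here the level is ωB97M-V/def2-TZVP//B3LYP-D3(BJ)/def2-SVP in the gas phase, energies are told in electronic energy and a barrier is measured from the separated molecules, save where something else is named. The blind forecast that the nitro-bearing carbon at substituted nitrogen path would have the lower barrier does not hold: the barrier in electronic energy above the separated molecules at ωB97M-V/def2-TZVP//B3LYP-D3(BJ)/def2-SVP in the gas phase on the nitro-bearing carbon at substituted nitrogen path, 19.8 kcal/mol, is higher than that on the nitro-bearing carbon at terminal nitrogen path, 18.0 kcal/mol. As for the size of the separation, the blind forecast of 4.0 kcal/mol for the gap by which the nitro-bearing carbon at substituted nitrogen path would lie below the other, both barriers taken in electronic energy above the separated molecules at ωB97M-V/def2-TZVP//B3LYP-D3(BJ)/def2-SVP in the gas phase, came out 5.8 kcal/mol too large.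

The nitro-bearing carbon at terminal nitrogen path is favoured over the nitro-bearing carbon at substituted nitrogen path, of the paths computed, and the barrier in electronic energy above the separated molecules at ωB97M-V/def2-TZVP//B3LYP-D3(BJ)/def2-SVP in the gas phase of the nitro-bearing carbon at substituted nitrogen path lies 1.8 kcal/mol above that of the nitro-bearing carbon at terminal nitrogen path.

What do the two transition states look like? Take the nitro-bearing carbon at terminal nitrogen path, where the two forming bonds can be read straight from the optimised saddle point: N4-C1 at the transition state of the nitro-bearing carbon at terminal nitrogen path, 2.11 Å, and N3-C5, 2.12 Å, are about the same.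

How far have those bonds come by that point? The bond orders are of Wiberg's kind, in the IAO basis, at B3LYP-D3(BJ)/def2-SVP. In those terms, N4-C1 has made 38% of its change in bond order at the transition state of the nitro-bearing carbon at terminal nitrogen path, and N3-C5 has made 36% of its change in bond order. Put in a single line, at the transition state of the nitro-bearing carbon at terminal nitrogen path, N4-C1 and N3-C5 are about equally far along.

Now turn to the nitro-bearing carbon at substituted nitrogen path. Here N4-C5 at the transition state of the nitro-bearing carbon at substituted nitrogen path, 2.16 Å, is longer than N3-C1, 2.00 Å. In bond order, N4-C5 has made 31% of its change in bond order at the transition state of the nitro-bearing carbon at substituted nitrogen path, and N3-C1 has made 45% of its change in bond order.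

Setting the two saddle points on the path between reactants and products, the transition state is early in both paths.

Now compare the two products: the reaction energy in electronic energy between the separate, relaxed molecules of the two sides at ωB97M-V/def2-TZVP//B3LYP-D3(BJ)/def2-SVP in the gas phase on the nitro-bearing carbon at terminal nitrogen path, -26.6 kcal/mol, is higher than that on the nitro-bearing carbon at substituted nitrogen path, -33.3 kcal/mol.

The two barriers can also be read with the method that gave the geometries: the barrier in electronic energy above the separated molecules at B3LYP-D3(BJ)/def2-SVP in the gas phase on the nitro-bearing carbon at terminal nitrogen path, 13.0 kcal/mol, and that on the nitro-bearing carbon at substituted nitrogen path, 13.7 kcal/mol, are about the same.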